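`Clc1ccccc1/[CH:4]=[CH:9]\[CH2:6][O:3][C:1]#[N:2]>>Clc1ccccc1[C@H:4]([N:2]=[C:1]=[O:3])[CH:9]=[CH2:6]`

`CC(C)O/[CH:4]=[CH:9]\[CH2:6][O:3][C:1]#[N:2]>>CC(C)O[C@@H:4]([CH:9]=[CH2:6])[N:2]=[C:1]=[O:3]`

Read from left to right, both reactions drawn here are of one class: each is a [3,3]-sigmatropic rearrangement of an allylic cyanate or thiocyanate to an isocyanate or isothiocyanate.

Same in both: a cyanate end on an allylic chain. C6 is a methylene carbon bonded to C9 and to O3, C9 is double-bonded to C4, and O3 carries C1, which is triple-bonded to N2. The same change happens in both reactions. N2-C4 forms and O3-C6 breaks, and at the transition state the reacting atoms form a ring of six atoms. Along the way, C9-C4 drops to a single bond, C6-C9 rises to a double bond, C1-O3 rises to a double bond, and N2-C1 drops to a double bond.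

One group is changed, the group on C4, and C4 is the very atom that gains the new bond to N2. In the 2-chlorophenyl member that group is a benzene ring joined to C4 through a ring carbon, with chlorine on the neighbouring ring carbon. In the isopropoxy member it is an isopropyl group joined to C4 through an oxygen atom.

Each product is an isocyanate: N2 stands on C4 and is double-bonded to C1, which is double-bonded to O3. C9 and C6 now form a vinyl group on C4, which also keeps its hydrogen and the changed group.

At 1.0 kcal/mol or less a gap counts as too close to call; either member's barrier starts from the reactant at its lowest located minimum; every barrier below is computed at B3LYP-D3(BJ)/def2-SVP in the gas phase; each structure is optimised at B3LYP-D3(BJ)/def2-SVP, and the harmonic frequencies are computed on it at the same level; a free energy here means 298.15 K and an ideal gas at 1 atm for every molecule. For the 2-chlorophenyl member the barrier in electronic energy is 17.8 kcal/mol, for the isopropoxy member it is 9.3 kcal/mol; the isopropoxy member's is the lower by 8.5 kcal/mol. The barriers in free energy are 17.0 kcal/mol for the 2-chlorophenyl member and 8.7 kcal/mol for the isopropoxy member, a gap of 8.3 kcal/mol with the isopropoxy member as the lower. Going from electronic energy to free energy, the barrier of the 2-chlorophenyl member moves by -0.8 kcal/mol, that of the isopropoxy member by -0.6 kcal/mol; the gap between the two, counted as the isopropoxy member's barrier less the 2-chlorophenyl member's, changes from -8.5 kcal/mol to -8.3 kcal/mol, by 0.2 kcal/mol. Among 209 counted pairs that 152 reactions of the class form, by size, the median move is 0.6 kcal/mol for a barrier and 0.4 kcal/mol for a gap, and eight gaps of ten move by 1.1 kcal/mol or less; counted over the 143 pairs whose gap is called in electronic energy: the same order in free energy in 127, the other order in none, too close to call in 16; this pair is among those counted. When a further pair of the class is taken up, what the gap is in electronic energy serves as the estimate in free energy, and eight of ten stay within 1.1 kcal/mol of that; against a gap's 0.4 kcal/mol, a barrier's own median move is 0.6 kcal/mol: more, but not twice as much; how true the harmonic treatment is lies outside these numbers. This pair's own move of the gap, 0.2 kcal/mol, lies within the 1.1 kcal/mol that covers eight cases of ten; the pair's order holds: the isopropoxy member has the lower barrier in electronic energy and in free energy.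

How often such an estimate holds was counted on some computed cases of the class; for further cases it may hold less often.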